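At the saddle point of the step `C/[C:7]([C:5]#N)=[CH:6]/[N:1](C)C>>C[N:1](C)[C:5]#N.C[C:7]#[CH:6]`, the bonds change in a ring of four reacting atoms: N1, C5, C7 and C6. The steps classed with this one are steps that start from one molecule, taken from a public data set and computed anew; they share one pattern of bonds with it: a carbon-nitrogen bond forms, a carbon-carbon bond breaks, a carbon-nitrogen bond breaks and a carbon-carbon double bond becomes a triple bond. Of a structure only the changing bonds, and which of them have an atom in common, decide on membership; 10 non-hydrogen atoms is the largest member's size. The reactant is a single open-chain molecule, both an enamine and a nitrile. Its carbon-carbon double bond joins C6 and C7. C6 carries one hydrogen and the dimethylamino group, attached through N1, which also bears two methyl groups. C7 carries a methyl group and the cyano group, attached through C5, and C5 is triply bonded to its nitrogen. As drawn, the cyano group on C7 and the dimethylamino group on C6 stand cis across the double bond. No atom of the drawing bears a formal charge. Between the two sides of the reaction, N1-C5 forms, C7-C5 breaks and N1-C6 breaks, while C7-C6 rises to a triple bond. Two molecules result. In dimethylcyanamide, N1 now bears C5 beside its two methyl groups. In propyne, C7 bears the methyl group and C6 the hydrogen, with the new triple bond between them. Both barriers count from the minimum at the reactant end of the path, at B3LYP-D3(BJ)/def2-SVP in the gas phase, with geometries and harmonic frequencies of that level; in this class one molecule passes through the saddle point. The zero-point energy is the vibrational energy left at absolute zero; the saddle point's share less the starting point's is added to the electronic barrier. A correction of -3.5 kcal/mol leads from this step's barrier of 95.8 kcal/mol in electronic energy to 92.3 kcal/mol with zero-point energy. Among 50 steps of this class the correction runs from -3.8 kcal/mol to -2.2 kcal/mol in four cases of five, with -2.8 kcal/mol as its median; the step told here lies inside that range. Taking 2.8 kcal/mol off the electronic barrier of each of these steps gave the one with zero-point energy to within 1.0 kcal/mol in at least four cases in five: the margin to keep. Checked on this step itself: 93.0 kcal/mol from the rule, 92.3 kcal/mol from the calculation, a distance of 0.7 kcal/mol, inside the margin.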